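I start with what is drawn: `COC(=O)C[C@@H:1](C)[c:6]1[n:4][o:2][c:5](=O)[o:8]1>>COC(=O)C[C@@H:1](C)[N:4]=[C:6]=[O:8].O=[C:5]=[O:2]`. The reactant holds a five-membered ring. C6, N4, O2, C5 and O8 make it up. C5 carries a carbonyl oxygen. C1 hangs on C6 and bears a hydrogen, a methyl group and a methylene that leads to the methyl ester.

Now I read off the changes. C1-N4 forms. C1-C6, N4-O2 and C5-O8 break. C5 and O2 leave as carbon dioxide, and N4, C6 and O8 remain as the isocyanate on C1.

The step drawn here, read from left to right, is a loss of carbon dioxide from a dioxazolone to an isocyanate (the Lossen type).

What would one expect from this? The forecaster reasoned that the nitrogen-oxygen bond would be the natural trigger. It thought that C5-O8 would go easily with carbon dioxide as the departing piece. It expected the secondary carbon C1 to migrate comfortably. It expected a barrier typical of thermal decompositions of such rings. The forecaster also expected the reaction to run strongly downhill. It reasoned that a weak nitrogen-oxygen bond would be traded for strong cumulated double bonds.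

So how high is the climb? I fix my convention: barriers are counted from the reactant at its lowest located minimum; unless something else is named they are given in electronic energy, in the gas phase, at ωB97M-V/def2-TZVP//B3LYP-D3(BJ)/def2-SVP. The calculation gives a barrier in electronic energy above the reactant at its lowest located minimum at ωB97M-V/def2-TZVP//B3LYP-D3(BJ)/def2-SVP in the gas phase that comes to 43.3 kcal/mol. On the height of the climb: the blind forecast of 33.0 kcal/mol for the barrier in electronic energy above the reactant at its lowest located minimum at ωB97M-V/def2-TZVP//B3LYP-D3(BJ)/def2-SVP in the gas phase came out 10.3 kcal/mol too low.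

I commit to that number and move through the kinds of energy. The next entry is a barrier in electronic energy with zero-point energy above the reactant at its lowest located minimum at ωB97M-V/def2-TZVP//B3LYP-D3(BJ)/def2-SVP in the gas phase that comes to 40.3 kcal/mol. Then comes a barrier in free energy (harmonic, 1 atm) above the reactant at its lowest located minimum at ωB97M-V/def2-TZVP//B3LYP-D3(BJ)/def2-SVP in the gas phase that comes to 40.0 kcal/mol.

The standard state of a free energy for dissolved species is a fixed reference concentration, where a gas takes a fixed reference pressure. On that footing I note a barrier in free energy (harmonic, 1 M) above the reactant at its lowest located minimum at ωB97M-V/def2-TZVP//B3LYP-D3(BJ)/def2-SVP in the gas phase that comes to 40.0 kcal/mol.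

Now I keep the geometries and change the method. With the saddle point and the minima on both sides kept as optimised at B3LYP-D3(BJ)/def2-SVP, the barrier in electronic energy above the reactant at its lowest located minimum in the gas phase comes to 38.2 kcal/mol at B3LYP-D3(BJ)/def2-SVP, 38.0 kcal/mol at B3LYP-D3(BJ)/6-31G(d), 46.3 kcal/mol at PBE0-D3(BJ)/def2-SVP, 45.3 kcal/mol at PBE0-D3(BJ)/def2-TZVP and 43.3 kcal/mol at ωB97M-V/def2-TZVP.

Solvent comes last. Going from the gas phase to the SMD (solvation model based on density) continuum model of acetonitrile at B3LYP-D3(BJ)/def2-SVP, in electronic energy, raises the barrier, counted from the reactant at its lowest located minimum, by 1.3 kcal/mol.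

Where does the step lead? The path ends with a -42.8 kcal/mol reaction energy in electronic energy between the minima at the two ends of the path at ωB97M-V/def2-TZVP//B3LYP-D3(BJ)/def2-SVP in the gas phase. The blind forecast of -58.0 kcal/mol for the reaction energy in electronic energy between the separate, relaxed molecules of the two sides at ωB97M-V/def2-TZVP//B3LYP-D3(BJ)/def2-SVP in the gas phase came out 21.6 kcal/mol too low.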